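`CC(C)C[C:10]1=[CH:1][C:6](=[O:4])[C:7](=[O:8])[O:5]1`

Start with the ring, which has five atoms: O5, C7, C6, C1 and C10. C7 carries the carbonyl oxygen O8 and is bonded to O5 on one side and to C6 on the other. C6 carries another carbonyl oxygen, O4. C1 bears one hydrogen and is joined by a double bond to C10, which holds the isobutyl group and the ring oxygen O5.

The reaction as drawn: `CC(C)C[C:10]1=[CH:1][C:6](=[O:4])[C:7](=[O:8])[O:5]1>>CC(C)C[C:10]([CH:1]=[C:6]=[O:4])=[O:5].[C-:7]#[O+:8]`.

The step drawn here, read from left to right, is a loss of carbon monoxide from a furan-2,3-dione to an alpha-oxoketene.

Both O5-C7 and C7-C6 break, so C7 leaves with O8 as carbon monoxide. O5-C10 rises to a double bond, C1-C10 drops to a single bond, C6-C1 rises to a double bond and C7-O8 rises to a triple bond. C6 becomes the ketene carbon bonded to C1 and O4.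

The forecaster reasoned that a highly electrophilic C7 would leave C7-C6 weak. It expected the isobutyl group to have no conjugative role. The forecaster assumed that this loss of carbon monoxide would require heating. For the two sides, one would expect two single bonds to be traded for a strong carbon-oxygen triple bond and a conjugated cumulene. The forecaster concluded that the purely electronic balance would be uphill.

Now the energies. The level is ωB97M-V/def2-TZVP//B3LYP-D3(BJ)/def2-SVP in the gas phase and the energies are given in electronic energy, unless something else is named; a barrier is counted from the reactant at its lowest located minimum.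

For the climb to the saddle point, the calculation finds a barrier in electronic energy above the reactant at its lowest located minimum at ωB97M-V/def2-TZVP//B3LYP-D3(BJ)/def2-SVP in the gas phase that comes to 27.9 kcal/mol. The blind forecast of 33.0 kcal/mol for the barrier in electronic energy above the reactant at its lowest located minimum at ωB97M-V/def2-TZVP//B3LYP-D3(BJ)/def2-SVP in the gas phase was 5.1 kcal/mol too high.

The minimum at the reactant end of the path is a starting point of its own, with a barrier in electronic energy above the minimum at the reactant end of the path at ωB97M-V/def2-TZVP//B3LYP-D3(BJ)/def2-SVP in the gas phase that comes to 27.9 kcal/mol.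

Next, the same geometries at other levels: the barrier in electronic energy above the reactant at its lowest located minimum in the gas phase, always with the saddle point and the minima on both sides as optimised at B3LYP-D3(BJ)/def2-SVP, comes to 27.4 kcal/mol at B3LYP-D3(BJ)/def2-SVP, 26.2 kcal/mol at B3LYP-D3(BJ)/6-31G(d), 24.2 kcal/mol at B3LYP-D3(BJ)/def2-TZVP, 30.4 kcal/mol at M06-2X/6-31G(d) and 27.9 kcal/mol at ωB97M-V/def2-TZVP.

Each shift gets its own line in these notes. Set against B3LYP-D3(BJ)/def2-SVP, B3LYP-D3(BJ)/6-31G(d)//B3LYP-D3(BJ)/def2-SVP lowers the barrier, counted from the reactant at its lowest located minimum, by 1.2 kcal/mol, both in electronic energy in the gas phase. Another comparison on the same geometries: set against B3LYP-D3(BJ)/def2-SVP, B3LYP-D3(BJ)/def2-TZVP//B3LYP-D3(BJ)/def2-SVP lowers the barrier, counted from the reactant at its lowest located minimum, by 3.2 kcal/mol, both in electronic energy in the gas phase. The last one to note: set against B3LYP-D3(BJ)/def2-SVP, M06-2X/6-31G(d)//B3LYP-D3(BJ)/def2-SVP raises the barrier, counted from the reactant at its lowest located minimum, by 3.0 kcal/mol, both in electronic energy in the gas phase.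

Now where the step leads. The path closes on a reaction energy of 12.2 kcal/mol in electronic energy between the minima at the two ends of the path at ωB97M-V/def2-TZVP//B3LYP-D3(BJ)/def2-SVP in the gas phase. The same two ends have a reaction energy of 18.0 kcal/mol in electronic energy between the minima at the two ends of the path at B3LYP-D3(BJ)/def2-SVP in the gas phase. The separate molecules have a reaction energy of 14.3 kcal/mol in electronic energy between the separate, relaxed molecules of the two sides at ωB97M-V/def2-TZVP//B3LYP-D3(BJ)/def2-SVP in the gas phase. The blind forecast of 9.0 kcal/mol for the reaction energy in electronic energy between the separate, relaxed molecules of the two sides at ωB97M-V/def2-TZVP//B3LYP-D3(BJ)/def2-SVP in the gas phase was 5.3 kcal/mol too low.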